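Which bonds change in `COC(=O)[C@:9]12[C@@H](OC(C)=O)C[C@H:2]([CH:3]=[CH:7]1)[O:5][C:6]2=O>>COC(=O)[C:9]1=[CH:7][CH:3]=[CH:2]C[C@@H]1OC(C)=O.O=[C:6]=[O:5]`, and what does the barrier of this step say for a next step of its class? C9-C6 and C2-O5 have to be broken, and no two atoms that stand apart in the reactant have to be joined. As drawn, from left to right, this step is a retro-Diels-Alder loss of carbon dioxide from the bicyclic adduct of a 2-pyrone and an alkene. The reactant `COC(=O)[C@@:9]12[CH:7]=[CH:3][C@@H:2](C[C@@H]1OC(C)=O)[O:5][C:6]2=O` is bicyclic, with bridgeheads C9 and C2 linked by three bridges of two atoms each. One bridge is the double bond between C7 and C3, each of which carries one hydrogen. The second is the lactone bridge of O5 and C6, where C6 also carries a carbonyl oxygen. The third is a saturated bridge of two carbons. Bridgehead C9 carries a methyl ester group and is bonded to the carbon of the saturated bridge that carries an acetoxy group. Bridgehead C2 carries a hydrogen and is bonded to the methylene carbon of that bridge. The lactone bridge leaves as carbon dioxide, and O5-C6 rises to a double bond. The other product is `COC(=O)[C:9]1=[CH:7][CH:3]=[CH:2]C[C@@H]1OC(C)=O`, a six-membered carbocycle closed through the saturated bridge. In this ring, C9-C7 and C3-C2 each rise to a double bond, while C7-C3 drops to a single bond. C9 now carries the ester group on a double-bonded ring carbon, and C2 is a double-bonded ring carbon with one hydrogen. Electronic energies in the gas phase, barriers from the reactant at its lowest located minimum; both levels on geometries from B3LYP-D3(BJ)/def2-SVP. This step's barrier reads 29.2 kcal/mol at B3LYP-D3(BJ)/def2-SVP and 26.9 kcal/mol at B3LYP-D3(BJ)/def2-TZVP, a move by -2.3 kcal/mol. In its class, 244 steps computed alike, the same change comes to -2.4 kcal/mol in the median and to between -3.0 kcal/mol and -1.9 kcal/mol in eight of ten: this step lies inside that span. Take the barrier at B3LYP-D3(BJ)/def2-SVP of a next step computed alike and add the median of its class; the barrier at B3LYP-D3(BJ)/def2-TZVP should lie within 0.6 kcal/mol of that: of the steps counted, eight of ten or more bear that out. With nothing added this step's barrier at B3LYP-D3(BJ)/def2-SVP lies 2.3 kcal/mol from the one at B3LYP-D3(BJ)/def2-TZVP; the class's median brings it to 26.8 kcal/mol, which is 0.1 kcal/mol off: within the allowance. The 244 steps counted include this step. This step's barrier is better taken from ωB97M-V/def2-TZVP, which on the same geometries gives 35.7 kcal/mol.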